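`COC(=O)[CH:8]=[N+:3]=[N-:2].c1cc(C[C:5]#[CH:7])co1`

Five atoms make up the ring at the saddle point, C8, N3, N2, C5 and C7, and the reaction that passes through it is drawn as `COC(=O)[CH:8]=[N+:3]=[N-:2].c1cc(C[C:5]#[CH:7])co1>>COC(=O)[C@@H:8]1[N:3]=[N:2][C:5](Cc2ccoc2)=[CH:7]1`. As drawn, from left to right, this step is a 1,3-dipolar cycloaddition of a diazo compound to an alkyne.

Take the two partners in turn. In the diazo ester `COC(=O)[CH:8]=[N+:3]=[N-:2]`, C8 carries the ester group and one hydrogen, N3 stands in the middle of the chain and N2 at its end. In the alkyne `[CH:7]#[C:5]Cc1ccoc1`, C7 is the terminal carbon with its hydrogen, and C5 carries the methylene that leads to the furan ring. Two bonds form, C8-C7 and N2-C5, one at each end of the chain of C8, N3 and N2. C8-N3 drops to a single bond, and C7-C5 goes from triple to double. In the product C8 is a ring carbon that still carries the ester group and its hydrogen, and the furan ring on its methylene is untouched.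

What does the barrier of this step come to, and what does each other level do to it? The level here is B3LYP-D3(BJ)/def2-SVP in the gas phase and the kind of energy electronic energy, save where another is named; a barrier is measured from the separated molecules. The saddle point and the minima on both sides were optimised at B3LYP-D3(BJ)/def2-SVP; every other level in this text is a single point on those geometries.

The shifts come first, as the calculation has them. The dispersion term opens the list: at B3LYP-D3(BJ)/def2-SVP, in electronic energy, the D3(BJ) dispersion term lowers the barrier, counted from the separated molecules, by 8.0 kcal/mol. Next comes another basis set with the same functional: in electronic energy in the gas phase, the change from B3LYP-D3(BJ)/def2-SVP to B3LYP-D3(BJ)/6-31G(d)//B3LYP-D3(BJ)/def2-SVP lowers the barrier, counted from the separated molecules, by 1.6 kcal/mol. Then a new functional and a new basis set at once: in electronic energy in the gas phase, the change from B3LYP-D3(BJ)/def2-SVP to PBE0-D3(BJ)/def2-TZVP//B3LYP-D3(BJ)/def2-SVP raises the barrier, counted from the separated molecules, by 2.4 kcal/mol. The last level has a new functional on the basis set of the geometry's own level: in electronic energy in the gas phase, the change from B3LYP-D3(BJ)/def2-SVP to ωB97X-D/def2-SVP//B3LYP-D3(BJ)/def2-SVP raises the barrier, counted from the separated molecules, by 3.7 kcal/mol.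

Now the barriers themselves. The step has a 13.9 kcal/mol barrier above the separated molecules, in electronic energy at B3LYP-D3(BJ)/def2-SVP in the gas phase as its starting figure. The level that leaves out the dispersion term has a 21.9 kcal/mol barrier above the separated molecules, in electronic energy at B3LYP/def2-SVP//B3LYP-D3(BJ)/def2-SVP in the gas phase. The other basis set brings a 12.3 kcal/mol barrier above the separated molecules, in electronic energy at B3LYP-D3(BJ)/6-31G(d)//B3LYP-D3(BJ)/def2-SVP in the gas phase. The next level puts the step at a 16.3 kcal/mol barrier above the separated molecules, in electronic energy at PBE0-D3(BJ)/def2-TZVP//B3LYP-D3(BJ)/def2-SVP in the gas phase. The last level gives a 17.6 kcal/mol barrier above the separated molecules, in electronic energy at ωB97X-D/def2-SVP//B3LYP-D3(BJ)/def2-SVP in the gas phase.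

Now the reaction energies, level by level, in the same order. The geometry's own level has a reaction energy of -47.3 kcal/mol between the separate, relaxed molecules of the two sides, in electronic energy at B3LYP-D3(BJ)/def2-SVP in the gas phase. The level that leaves out the dispersion term has a reaction energy of -40.1 kcal/mol between the separate, relaxed molecules of the two sides, in electronic energy at B3LYP/def2-SVP//B3LYP-D3(BJ)/def2-SVP in the gas phase. For the other basis set the calculation has a reaction energy of -51.0 kcal/mol between the separate, relaxed molecules of the two sides, in electronic energy at B3LYP-D3(BJ)/6-31G(d)//B3LYP-D3(BJ)/def2-SVP in the gas phase. The next level comes to a reaction energy of -51.1 kcal/mol between the separate, relaxed molecules of the two sides, in electronic energy at PBE0-D3(BJ)/def2-TZVP//B3LYP-D3(BJ)/def2-SVP in the gas phase. The last level stands at a reaction energy of -53.0 kcal/mol between the separate, relaxed molecules of the two sides, in electronic energy at ωB97X-D/def2-SVP//B3LYP-D3(BJ)/def2-SVP in the gas phase.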